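In `COC(=O)[C:4]#[N+:6][S-:9].C[C:8](C)=[CH:3]OC(F)(F)F>>COC(=O)[C:4]1=[N:6][S:9][C@@H:3](OC(F)(F)F)[C:8]1(C)C` the bonds to make are C4-C8, which joins the carbon end of one molecule to one alkene carbon, and S9-C3, which joins the sulfur end of that same molecule to the other alkene carbon; no bond breaks outright. Now the two molecules. The one that brings C4 is a nitrile sulfide, an open chain of three reacting atoms: C4 is triple-bonded to N6, N6 carries the formal plus charge, and S9, at the end of the chain, carries the formal minus charge. C4 has a methyl ester group on it, attached through the carbonyl carbon. The other molecule is an alkene with a double bond between C8 and C3. C8 has two methyl groups on it. C3 has one hydrogen and the oxygen of a trifluoromethoxy group on it. As the new bonds form, C4-N6 drops to a double bond and C8-C3 drops to a single bond, and the formal charges on N6 and S9 are gone. The product has one new five-membered ring. In that ring, C8 now bears four carbon neighbours and no hydrogen, and C3 bears sulfur and is drawn as a defined stereocentre.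
For this reaction's class there is a card (the numbers of one class's reactions, counted together), made from 41 reactions that we computed ourselves; as drawn, each is a 1,3-dipolar cycloaddition of a nitrile sulfide to an alkene; they all pair a nitrile sulfide with a trisubstituted alkene; in all they have 13 to 18 non-hydrogen atoms. A barrier counts from the separated molecules; all energies are electronic, at ωB97M-V/def2-TZVP//B3LYP-D3(BJ)/def2-SVP in the gas phase. From 6.9 kcal/mol to 12.0 kcal/mol run the middle eight tenths of the card's barriers; the median of all is 9.8 kcal/mol. The card checks itself: one member is left out and estimated by the median of the rest, and so each in turn; the mean miss is 1.8 kcal/mol, and for 49% of the members the estimate comes within two kcal/mol. The estimate for this reaction is 9.6 kcal/mol: the median of the members beside it. This reaction's calculated barrier is 11.6 kcal/mol. That lies inside the span of the card's middle eight tenths. At 2.0 kcal/mol too low, the estimate's miss is about as large as the card's mean error of 1.8 kcal/mol. At the saddle point, C4-C8 spans 2.19 Å to 2.26 Å over the card's middle eight tenths, is estimated at 2.21 Å and calculated at 2.23 Å; S9-C3 spans 2.79 Å to 3.00 Å over the card's middle eight tenths, is estimated at 2.87 Å and calculated at 2.84 Å.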